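Groups first, straight off the drawing: `CO[C:7]1=[CH:5][C@H:9](c2cccnc2)[C:2]1=O>>CO[C:7](/[CH:5]=[CH:9]\c1cccnc1)=[C:2]=O`. The methoxy group sits on C7, a pyridine ring and one hydrogen sit on C9, one hydrogen sits on C5, and C2 carries the ketone oxygen. The step drawn here, read from left to right, is an electrocyclic ring opening of a cyclobutenone to a vinylketene.

The molecule on the left has a four-membered all-carbon ring made of C2, C7, C5 and C9. Going round it, C7 is double-bonded to C5, C5 is single-bonded to C9, C9 is single-bonded to C2, and C2 is single-bonded to C7. The ketone carbon C2 therefore has two ring neighbours of different kinds: C7, an alkene carbon with the methoxy group on it, and C9, a saturated carbon. C9 is the one stereocentre of the molecule, drawn with a defined configuration. The pyridine ring is bonded to C9 through a ring carbon one atom removed from the ring nitrogen.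

Four bonds change, all among these four carbons. C2-C9 breaks, and this opens the four-membered ring. C2-C7 rises to a double bond. C7-C5 drops to a single bond. C5-C9 rises to a double bond. The methoxy group, the pyridine ring and the carbon-oxygen double bond at C2 are drawn the same on both sides.

New on the right are two units. One is the ketene, with C2 bearing only its oxygen and C7. The other is a cis alkene between C5 and C9, with C7 and the pyridine ring drawn on the same side of it. C9 now bears one hydrogen and the pyridine ring, and it is a stereocentre no longer.

Counted from the minimum at the reactant end of the path; in this class one molecule passes through the saddle point; all at B3LYP-D3(BJ)/def2-SVP in the gas phase, the geometries and harmonic frequencies too. Added here is the change in zero-point energy, the energy that a molecule's vibrations keep even at absolute zero. In electronic energy 29.2 kcal/mol, with zero-point energy 27.4 kcal/mol: this reaction's correction comes to -1.8 kcal/mol. Four in five of 96 counted reactions of the class show a correction from -1.8 kcal/mol to -1.4 kcal/mol, median -1.6 kcal/mol. Taking 1.6 kcal/mol off the electronic barrier of each of these reactions gave the one with zero-point energy to within 0.2 kcal/mol in at least four cases in five: the margin to keep. 29.2 kcal/mol less 1.6 kcal/mol leaves 27.6 kcal/mol; computed: 27.4 kcal/mol; the gap, 0.2 kcal/mol, lies inside the margin.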